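At the reactant end of the path every bond is as drawn on the left of `COCc1ccc([C:4]#[N+:6][S-:1])cc1.[CH:7]#[CH:9]>>COCc1ccc(-[c:4]2[n:6][s:1][cH:9][cH:7]2)cc1`. As drawn, from left to right, this step is a 1,3-dipolar cycloaddition of a nitrile sulfide to an alkyne. The left-hand molecule carries a benzene ring with two substituents in para positions. One is a methoxymethyl group, which bears no label. The other starts at C4, the ring-bound carbon, which is joined by a triple bond to N6. N6 bears a formal positive charge and is joined to S1, which bears a formal negative charge. The second molecule is acetylene, with a triple bond C7-C9 and one hydrogen on each carbon. The right-hand structure holds a five-membered ring with one sulfur, one nitrogen and three carbon atoms, and the benzene ring is attached to it. Read around that ring, the atoms run C4, N6, S1, C9, C7. Two bonds form, C4-C7 and S1-C9. Each carbon of acetylene thus takes one new bond, C7 to C4 and C9 to S1. In the drawn product S1 is bonded to N6 and C9, and C4 to N6, C7 and the benzene ring. C4-N6 and C7-C9, triple bonds on the left, are bonds of the new ring on the right. N6 keeps both of its neighbours, C4 and S1.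

Energies are given in electronic energy at B3LYP-D3(BJ)/def2-SVP in the gas phase, unless something else is named, and a barrier is counted from the complex of the two partners. By bond order is meant the Wiberg bond order in the IAO basis. The atoms to watch along the way are C4 and C7 in one pair and S1 and C9 in the other. 2% into the stretch of the path in which the bonds change, the electronic energy at B3LYP-D3(BJ)/def2-SVP in the gas phase stands at 9.2 kcal/mol above the complex of the two partners; C4-C7 is 2.58 Å long (bond order 0.07), S1-C9 is 2.94 Å long (0.08).

Where does the transition state lie? The transition state lies at 22% of the stretch of the path in which the bonds change. Judged by how far the bond changes have come, the transition state is early. How high is the barrier there? The calculation gives a barrier in electronic energy above the complex of the two partners at B3LYP-D3(BJ)/def2-SVP in the gas phase that comes to 12.8 kcal/mol. Beside it stands a barrier in electronic energy above the complex of the two partners at ωB97M-V/def2-TZVP//B3LYP-D3(BJ)/def2-SVP in the gas phase that comes to 15.4 kcal/mol.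

How many stages does the path run through? The path runs in one stage. Do C4-C7 and S1-C9 change together or one after the other? C4-C7 and S1-C9 are about equally far along at the transition state. For each bond on its own, C4-C7 reaches half of its change at 43% of the stretch of the path in which the bonds change, and S1-C9 reaches half of its change at 48% of that stretch.

The same two bonds, C4-C7 and S1-C9, are the ones to read at the next point. 98% into the stretch of the path in which the bonds change, the electronic energy at B3LYP-D3(BJ)/def2-SVP in the gas phase stands at 67.6 kcal/mol below the complex of the two partners; C4-C7 is 1.46 Å long (bond order 1.18), S1-C9 is 1.89 Å long (1.11). At 98% of that stretch the path is not yet at its end: the energy there lies 8.3 kcal/mol above the minimum at the product end of the path. For the path as a whole the calculation finds a reaction energy of -75.9 kcal/mol in electronic energy between the minima at the two ends of the path at B3LYP-D3(BJ)/def2-SVP in the gas phase.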